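A: Start with the drawing, `FC(F)(F)C[CH2:3][N+:1]#[C-:6]`. C3 is a methylene carbon that carries N1, and N1 is joined to the terminal carbon C6 by a triple bond. The formal charges sit on that pair: plus on N1, minus on C6. The other heavy neighbour of C3 is a second methylene carbon, and that carbon bears the trifluoromethyl group.

B: And on the right of the arrow?

A: `FC(F)(F)C[CH2:3][C:6]#[N:1]`. Now C3 carries C6, and N1 is the terminal atom, triply bonded to C6. The formal charges are gone from that pair.

B: What stays as drawn?

A: The chain from C3 to the trifluoromethyl group, the two hydrogens on C3, and the triple bond between N1 and C6.

B: Which bonds change, then?

A: Two of them: C3-C6 forms and C3-N1 breaks. C3 is common to both, and C6 and N1 stand at their other ends.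

A: The step drawn here, read from left to right, is a rearrangement of an isocyanide to a nitrile.

B: Then I have four questions. How high is the transition state? Where on the path does it lie? Do the two bonds change together or one after the other? And how do the two ends of the path stand to each other in energy?

A: Two conventions before any number. Energies are given in electronic energy at B3LYP-D3(BJ)/def2-SVP in the gas phase, unless something else is named, and a barrier is counted from the minimum at the reactant end of the path. Also, by bond order is meant the Wiberg bond order in the IAO basis, by charge the IAO charge.

B: Good. Walk me along the path from the reactant end. What is there to look at in the molecule?

A: The atom to watch is C3, with one distance to C6 and one to N1, and a bond order for each. 50% into the stretch of the path in which the bonds change, the electronic energy at B3LYP-D3(BJ)/def2-SVP in the gas phase stands at 43.1 kcal/mol above the minimum at the reactant end of the path; C3-C6 is 1.85 Å long (bond order 0.45), C3-N1 is 1.78 Å long (0.55).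

B: Where does the transition state come?

A: The transition state comes at 57% of the stretch of the path in which the bonds change. Judged by how far the bond changes have come, the transition state is central.

B: And its height?

A: In the calculation, the transition state stands at a barrier of 43.9 kcal/mol in electronic energy above the minimum at the reactant end of the path at B3LYP-D3(BJ)/def2-SVP in the gas phase. Beside that number comes a barrier of 38.1 kcal/mol in electronic energy above the minimum at the reactant end of the path at ωB97M-V/def2-TZVP//B3LYP-D3(BJ)/def2-SVP in the gas phase.

B: Back to the two bonds. Where does each reach its midpoint?

A: Take the bond that breaks: C3-N1 reaches half of its change at 52% of the stretch of the path in which the bonds change. For the bond that forms, C3-C6 reaches half of its change at 56% of that stretch.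

B: And how do they stand at the transition state?

A: At the transition state, C3-N1 and C3-C6 are about equally far along.

B: How many stages does the path have?

A: Along the path the bonds change in one stage.

B: What is there to see on the other side of the transition state?

A: Look again at the same two distances from C3, and at the bond orders beside them. 74% into the stretch of the path in which the bonds change, the electronic energy at B3LYP-D3(BJ)/def2-SVP in the gas phase stands at 39.3 kcal/mol above the minimum at the reactant end of the path; C3-C6 is 1.66 Å long (bond order 0.78), C3-N1 is 2.00 Å long (0.24). At 74% of that stretch the path is not yet at its end: the energy there lies 59.9 kcal/mol above the minimum at the product end of the path. The step carries a -20.6 kcal/mol reaction energy in electronic energy between the minima at the two ends of the path at B3LYP-D3(BJ)/def2-SVP in the gas phase.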